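Begin at the reactant end of the path, before any bond has started to change, where there are still two molecules to look at: `C[C:8](=[O:1])[C:9](C1CCCC1)=[C:4]=[O:6].C[C:2]#[CH:5]>>C[c:8]1[o:1][c:2](C)[cH:5][c:4](=[O:6])[c:9]1C1CCCC1`. The step drawn here, read from left to right, is a [4+2] cycloaddition of an alpha-oxoketene with an alkyne to a 4H-pyran-4-one.

Take the molecule on the left, `C[C:8](=[O:1])[C:9](C1CCCC1)=[C:4]=[O:6]`, and walk along its chain. A methyl group sits on C8, the carbon of a ketone whose oxygen is O1. C8 is joined to C9, and C9 carries a cyclopentyl group. From C9 a carbon-carbon double bond runs to C4, and C4 holds a double bond to O6. This is the ketene end of the molecule. The four atoms O1, C8, C9 and C4 are a chain that enters the new ring, with O1 and C4 as its two ends.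

The other molecule, `C[C:2]#[CH:5]`, is a terminal alkyne. C2 bears a methyl group, C5 bears a hydrogen, and a triple bond joins the two.

Two bonds form, both between the molecules, and none breaks outright. O1-C2 forms: the ketone oxygen joins the alkyne carbon that bears the methyl group. C4-C5 forms: the central carbon of the ketene joins the alkyne carbon that bears the hydrogen.

The product, `C[c:2]1[cH:5][c:4](=[O:6])[c:9](C2CCCC2)[c:8](C)[o:1]1`, has a six-membered ring of five carbons and one oxygen. Going round it from O1, one meets C2, C5, C4, C9 and C8, and then O1 again. Now write that ring with localised bonds and compare it with the starting molecules. O1-C8 drops to a single bond. C9-C4 drops to a single bond. C8-C9 rises to a double bond. C2-C5 drops from a triple to a double bond. O6 stays outside the ring, as the carbonyl oxygen on C4.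

As for what the reacting atoms carry, C8 and C2, the two ring neighbours of O1, each bear a methyl group. C5 keeps its hydrogen. C9 stands between C8 and C4 and bears the cyclopentyl group, a ring of five carbons joined to C9 through one of them. O1 and C4 carry no group of their own.

At B3LYP-D3(BJ)/def2-SVP in the gas phase: electronic energies, counted from the complex of the two partners; a bond's progress is the share made of its change in Wiberg bond order between the path's two ends. This step's barrier is 20.3 kcal/mol and its reaction energy -60.6 kcal/mol. The saddle point has O1-C2 at 2.34 Å (bond order 0.12) and C4-C5 at 1.99 Å (bond order 0.39). 23%: so far, on the mean, the two forming bonds have come at the saddle point; over 102 steps of the class, computed alike, the median is 24%, and the middle eight tenths run from 15% to 27%: this step lies inside that span. Up to a reaction energy of -58.8 kcal/mol, their median, these steps make up the more downhill half, with saddle points at a median of 21%; the other half at 26%: in this class the bonds have come less far at the saddle points of the more downhill steps; this step is of the more downhill half. Beside two other classes computed alike, from the most downhill on, each with its median reaction energy and the median of how far the bonds have come at its saddle points: this step's own class, 102 steps: -58.8 kcal/mol, 24%; 33 steps of the kind a four-centre beta-elimination of a 2-substituted ethylsilane: -6.3 kcal/mol, 54%; 61 steps of the kind a Chugaev elimination: +3.3 kcal/mol, 45%. Over the steps of this step's class the bond in O1-C2's place is the further along at the saddle point in 0 of every 100, the one in C4-C5's place in 81; in 19 the two are level or no call can be made; in this step C4-C5 is the further along. Eight of ten or more of the steps of this step's class keep within 9 points of its median; allow for as much on a next step of the class; less far the more downhill that next step is.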